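`CC(C)(C)Oc1cc2[c:8]([C:9](=[O:1])[O-:4])[n:7][o:10][c:3]2cc1F`

The bonds to account for are C9-C8 and N7-O10, which both break in `CC(C)(C)Oc1cc2[c:8]([C:9](=[O:1])[O-:4])[n:7][o:10][c:3]2cc1F>>CC(C)(C)Oc1cc([C:8]#[N:7])[c:3]([O-:10])cc1F.[C:9](=[O:1])=[O:4]`. The step drawn here, read from left to right, is a Kemp decarboxylation, in which a 1,2-benzisoxazole-3-carboxylate loses carbon dioxide as the N-O bond breaks, drawn as one step. No bond is drawn as forming. The carboxylate carbon C9 hangs on C8 of a five-membered ring, whose members are C8, N7, O10, C3 and one unlabelled fused carbon. That ring shares an edge with a benzene ring carrying a tert-butoxy group and a fluorine. In the products, O4-C9 gains double-bond character in carbon dioxide, and C8-N7 rises to the triple bond of the cyano group. The negative charge, drawn on O4 at the start, is drawn on O10 at the end. Do the two bonds go in one motion or in separate stages? Which moves first, and how much negative charge has reached O10 at the saddle point?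

Bond orders are Wiberg bond orders in the IAO basis and charges are IAO charges, at B3LYP-D3(BJ)/ma-def2-SVP (with p functions on hydrogen). The reactant has C9-C8 measuring 1.53 Å at the reactant end of the path and N7-O10 measuring 1.41 Å. The optimised saddle point has C9-C8 at 1.80 Å and N7-O10 at 2.11 Å at the transition state. The bond order of N7-O10 at the transition state, 0.36, is smaller than that of C9-C8, 0.51. Next to the breaking bonds, the calculation finds a bond order of 2.13 for C8-N7 at the transition state and a bond order of 1.35 for O10-C3. How far has each breaking bond come? C9-C8 stands at 45% of its change in bond order, while N7-O10 stands at 66% of its change in bond order. And the sequence? Along the path N7-O10 changes before C9-C8, and along the path the bonds change in one stage, with a synchronicity of 0.80 at the transition state. For the negative charge, the calculation places -0.21 e on O10 at the reactant end of the path and -0.51 e on O10 at the transition state. Where between reactant and product does this structure lie? The saddle point is central, and on average the two breaking bonds stand at 56% of their change in bond order at the transition state.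

How high is the climb, and where does the step end? Unless something else is named, barriers are counted from the reactant at its lowest located minimum and given in free energy (harmonic, 1 M), in a conductor-like polarizable continuum model of acetonitrile, at ωB97M-V/def2-TZVP//B3LYP-D3(BJ)/ma-def2-SVP (with p functions on hydrogen); the geometries were optimised in that medium too. For the climb itself the computed value is a barrier of 24.6 kcal/mol at ωB97M-V/def2-TZVP//B3LYP-D3(BJ)/ma-def2-SVP (with p functions on hydrogen) in a conductor-like polarizable continuum model of acetonitrile, in free energy (harmonic, 1 M), above the reactant at its lowest located minimum. The step ends with a reaction energy of -35.3 kcal/mol at ωB97M-V/def2-TZVP//B3LYP-D3(BJ)/ma-def2-SVP (with p functions on hydrogen) in a conductor-like polarizable continuum model of acetonitrile, in free energy (harmonic, 1 M), between the separate, relaxed molecules of the two sides.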